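`C[N+:4](C)([C@H:5](c1cc(F)cc(F)c1)[CH:6]=[CH2:7])[O-:3]`

Start with what has to be made and broken, C7-O3 and C5-N4, and read both off the reaction as drawn: `C[N+:4](C)([C@H:5](c1cc(F)cc(F)c1)[CH:6]=[CH2:7])[O-:3]>>C[N:4](C)[O:3][CH2:7]/[CH:6]=[CH:5]/c1cc(F)cc(F)c1`.

As drawn, from left to right, this step is a [2,3]-Meisenheimer rearrangement of an allylic amine oxide.

What do you have on the left? N4 carries a formal positive charge and four substituents: two methyl groups, O3 and C5. O3 carries the formal negative charge and has no other partner. What sits at C5? You find one hydrogen, C6, and a phenyl ring with two fluorine atoms, both meta to the ring carbon joined to C5. C5 is drawn as a stereocentre. C6 bears one hydrogen and is joined by a double bond to C7, a methylene end.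

And on the right? The product has no formal charges. O3 now links N4 to C7, and the chain of three carbons has changed its pattern of bonds: C7-C6 drops to a single bond and C6-C5 rises to a double bond. That double bond is drawn trans, with C7 on one end and the fluorinated phenyl ring on the other. What becomes of the stereocentre at C5? In the product C5 is an alkene carbon with one hydrogen, and the drawing has no stereocentre at any atom.

As its zero a barrier has the reactant at its lowest located minimum; barriers are told in electronic energy, at B3LYP-D3(BJ)/def2-SVP; no structure was relaxed in a solvent model: each such model acts on the gas-phase geometries as they are. For this step a barrier of 6.1 kcal/mol in the gas phase stands beside one of 7.1 kcal/mol in a conductor-like polarizable continuum model of toluene, and the shift is +1.0 kcal/mol. In the class as counted, 45 steps, a median shift of +2.4 kcal/mol is found, and a span of +1.0 kcal/mol to +3.2 kcal/mol for eight of ten; this step belongs to those counted and lies at the lower edge of that span. When a further step of the class is taken up, the class's rule gives that step's barrier in the conductor-like model of toluene as the one in the gas phase plus 2.4 kcal/mol, the margin being 1.4 kcal/mol (so far does the span reach from its median); the margin speaks of the shift alone and leaves open whether the continuum model is right; at 1.4 kcal/mol the margin is over half of the median's 2.4 kcal/mol: the rule says which way the barrier shifts rather than how far. On the present step 6.1 kcal/mol plus 2.4 kcal/mol comes out at 8.5 kcal/mol, beside 7.1 kcal/mol computed in the conductor-like model of toluene; the two lie 1.4 kcal/mol apart, inside the margin; had nothing been added, only 1.0 kcal/mol would lie between the two: this step is served better without the rule. B3LYP-D3(BJ)/def2-SVP puts this step's gas-phase barrier too low: on the same geometries ωB97M-V/def2-TZVP gives 14.4 kcal/mol.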